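`O=[C:9]=[CH:2]Cl.CCOC[CH:6]=[O:3]>>CCOC[C@@H:6]1[C@@H:2](Cl)[C:9](=O)[O:3]1`

`O=[C:9]=[CH:2]F.CCOC[CH:6]=[O:3]>>CCOC[C@H:6]1[C@H:2](F)[C:9](=O)[O:3]1`

One class holds both reactions shown: taken from left to right as drawn, either one is a [2+2] cycloaddition of a ketene with a carbonyl compound to a beta-lactone.

The two drawings differ in one group: chlorine on C2 in the chloro member, fluorine on C2 in the fluoro member. On the left-hand side of each reaction stand two molecules. One is a ketene carrying that halogen: C2 is its end carbon, bearing the halogen and a hydrogen, and C9 is its central carbon, double-bonded to C2 and to an oxygen. The other is ethoxyacetaldehyde, with C6 as the aldehyde carbon and O3 as the aldehyde oxygen. On the right-hand side stands one molecule, a beta-lactone, whose ring has four members: three carbons and one oxygen. Two bonds are there that the left-hand side lacks: C2-C6 joins the ketene's end carbon to the aldehyde carbon, and C9-O3 joins the ketene's central carbon to the aldehyde oxygen. Two double bonds are gone: C2-C9 drops to a single bond, and C6-O3 drops to a single bond. The halogen sits on an atom whose bonds change: on the left-hand side on C2 of the ketene, bonded to C9, and on the right-hand side on C2 of the ring, bonded to C6 and C9.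

A difference of 1.0 kcal/mol or less is too close to call; above that, the lower reaction energy is the more negative or less positive one; for both members the reaction energy is taken between the separate, relaxed molecules of the two sides, right-hand side less left-hand side; in the solvent model no structure is relaxed again: reactants and products stand as optimised in the gas phase; only the medium changes; the reaction energies stay electronic and at B3LYP-D3(BJ)/def2-SVP.

The chloro member's reaction energy in the gas phase amounts to -39.6 kcal/mol, the fluoro member's to -46.2 kcal/mol; the fluoro member's reaction energy is the lower of the two, by 6.6 kcal/mol.

Taken in a conductor-like polarizable continuum model of toluene, the reaction energy is -39.9 kcal/mol in the chloro member's case and -46.4 kcal/mol in the fluoro member's; the fluoro member's reaction energy is the lower of the two, by 6.5 kcal/mol.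

On paper, the fluoro member's reaction forwards and the chloro member's backwards add up to an exchange, whose energy is the fluoro member's reaction energy less the chloro member's.

The step from the gas phase to the conductor-like model of toluene changes the reaction energy of the chloro member by -0.3 kcal/mol and that of the fluoro member by -0.2 kcal/mol: the difference goes from -6.6 kcal/mol to -6.5 kcal/mol, a change of 0.1 kcal/mol.

For this class the count runs over 461 pairs, which draw on 357 reactions: a reaction energy shifts by 0.2 kcal/mol in the median, a difference by 0.2 kcal/mol (sizes only); eight in ten differences change by 0.4 kcal/mol at most; 393 pairs can be ranked in the gas phase, and in the conductor-like model of toluene the ranking is unchanged in 387, reversed in none and lost, as too close, in 6; this pair was itself counted.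

For one more pair from the class, no correction is applied: the difference in the gas phase is taken over in the conductor-like model of toluene, and eight times out of ten that misses by 0.4 kcal/mol or less; in 387 of the 393 ranked pairs the lower member stays the same; for a single reaction energy the median shift, 0.2 kcal/mol, is not above the 0.2 kcal/mol by which a difference changes; the 0.4 kcal/mol reflects how the differences scatter, not how accurate the continuum model is.

This pair's own difference changes by 0.1 kcal/mol between the two settings, within the rule's 0.4 kcal/mol; in the gas phase as in the conductor-like model of toluene, the lower reaction energy belongs to the fluoro member.

How often such an estimate holds was counted on some computed cases of the class; for further cases it may hold less often.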